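Student: How do I think through this azide and alkyne step from the drawing?

Tutor: Begin with one pointed question: at the transition state, is one of the two new bonds shorter than the other? To answer it, we need the structures in front of us, so here is the reaction as drawn, with labels on the reacting atoms: `O=c1[nH]c(=O)n([C@H]2C[C@H](O)[C@@H](CO)O2)cc1-c1ccc([C:9]#[CH:7])s1.COc1ccc([N:5]=[N+:3]=[N-:1])cc1>>COc1ccc(-[n:5]2[cH:7][c:9](-c3ccc(-c4cn([C@H]5C[C@H](O)[C@@H](CO)O5)c(=O)[nH]c4=O)s3)[n:1][n:3]2)cc1`

This is a cycloaddition of an azide to a terminal alkyne that gives the 1,4-triazole.

Now read the drawing slowly. The substrate carries the alkyne, and C7-C9 is its triple bond. C7 bears only its hydrogen, while C9 bears a thiophene ring. The far side of that ring holds a deoxyuridine unit. In the anisyl azide, N5 bears a benzene ring with a methoxy group opposite it. N5-N3 and N3-N1 are drawn as double bonds, with a positive formal charge on N3 and a negative one on N1.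

Two bonds form: C7-N5 and C9-N1. No bond breaks as drawn. In the product, the ring runs N5, C7, C9, N1, N3 and back to N5. That triazole ring has five members.

This leaves several open questions. What do the two new bonds look like at the transition state? What has become of the three multiple bonds? And what does the step cost? The source of the geometries and energies is OrbMol v2 (a neural network potential). The potential was built to copy ωB97M-V with def2-TZVPD. A small network trained on similar steps at the potential's target DFT level corrected both geometries and energies.

Take the lengths, which answer our opening question. C9-N1 in the transition structure, 2.23 Å, is longer than C7-N5, 2.07 Å. For comparison, the finished ring has C7-N5 of length 1.35 Å at the path's product end, beside C9-N1 at 1.36 Å at the end of the path.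

Lengths are only part of the description, and bond orders add to it. Here, GFN2-xTB gave the Wiberg bond orders and the charges. The two new bonds appear as C7-N5 with a bond order of 0.26 at the transition state and C9-N1 with a bond order of 0.24. The three multiple bonds of the drawing appear as C7-C9 with a bond order of 2.49, N5-N3 with a bond order of 1.44 and N3-N1 with a bond order of 2.10.

That brings us to the energies, and you need to know what they rest on. Barriers are counted from the two partners' complex, in gas-phase electronic energy.

How high is the step? The computation shows a barrier of 26.2 kcal/mol. A single arrangement and conformer of the partners was followed, and a lower one is not ruled out.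

And where does the step finish? It closes with a reaction energy of -66.1 kcal/mol from start to end of the path.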